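In `[CH2:2]=[CH:5][CH2:8][O:7][c:11]1cc[c:4](COC)[cH:10][cH:3]1` the ether oxygen O7 links the ring carbon C11 to the allyl chain C8, C5 and C2. C3 is the ring carbon next to C11 and carries a hydrogen. C4, two positions on from C3 by way of C10, bears the methoxymethyl group. On the way to `[CH2:8]=[CH:5][CH2:2][C@@H:3]1[CH:10]=[C:4](COC)C=C[C:11]1=[O:7]` the bond C3-C2 forms and O7-C8 breaks. C11-O7 rises to a double bond, and C8-C5 rises to a double bond, while C5-C2 drops to a single bond. The six atoms C2, C5, C8, O7, C11 and C3 make up the ring of the transition state, which has the boat shape.

From the structures alone, the forecaster reasoned that six electrons moving round a closed array should keep the climb moderate. The forecaster thought that the saturated methoxymethyl group would hardly change C3 or the breaking ether bond, and that the unsubstituted allyl chain would offer no extra help. It reasoned that the boat forces the changing bonds into an eclipsed arrangement, so the boat barrier should lie somewhat above that of a chair. For the reaction energy, the forecaster argued that the ring would give up its special stabilisation, that the new carbonyl group would repay part of this, and that the product should end above the reactant.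

A convention comes ahead of any energy: barriers are counted from the reactant at its lowest located minimum; unless something else is named they are given in electronic energy, in the gas phase, at ωB97M-V/def2-TZVP//B3LYP-D3(BJ)/def2-SVP. For this saddle point the calculation gives a 44.8 kcal/mol barrier in electronic energy above the reactant at its lowest located minimum at ωB97M-V/def2-TZVP//B3LYP-D3(BJ)/def2-SVP in the gas phase. On the height of the climb, the blind forecast of 36.0 kcal/mol for the barrier in electronic energy above the reactant at its lowest located minimum at ωB97M-V/def2-TZVP//B3LYP-D3(BJ)/def2-SVP in the gas phase came out 8.8 kcal/mol too low. The dienone is reached with an 8.1 kcal/mol reaction energy in electronic energy between the separate, relaxed molecules of the two sides at ωB97M-V/def2-TZVP//B3LYP-D3(BJ)/def2-SVP in the gas phase. The blind forecast of 6.0 kcal/mol for the reaction energy in electronic energy between the separate, relaxed molecules of the two sides at ωB97M-V/def2-TZVP//B3LYP-D3(BJ)/def2-SVP in the gas phase came out 2.1 kcal/mol too low.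

The starting point of the count can be moved: the same saddle point stands at a 44.2 kcal/mol barrier in electronic energy above the minimum at the reactant end of the path at ωB97M-V/def2-TZVP//B3LYP-D3(BJ)/def2-SVP in the gas phase. The level can be changed as well, and with the saddle point and the minima on both sides kept as optimised at B3LYP-D3(BJ)/def2-SVP, the barrier in electronic energy above the reactant at its lowest located minimum in the gas phase comes to 37.9 kcal/mol at B3LYP-D3(BJ)/def2-SVP, 35.4 kcal/mol at B3LYP-D3(BJ)/def2-TZVP, 41.8 kcal/mol at PBE0-D3(BJ)/def2-SVP, 42.8 kcal/mol at ωB97X-D/6-311+G(d,p) and 44.8 kcal/mol at ωB97M-V/def2-TZVP. Against the geometry's own level, going from B3LYP-D3(BJ)/def2-SVP to B3LYP-D3(BJ)/def2-TZVP//B3LYP-D3(BJ)/def2-SVP, in electronic energy in the gas phase, lowers the barrier, counted from the reactant at its lowest located minimum, by 2.4 kcal/mol. With another functional, going from B3LYP-D3(BJ)/def2-SVP to PBE0-D3(BJ)/def2-SVP//B3LYP-D3(BJ)/def2-SVP, in electronic energy in the gas phase, raises the barrier, counted from the reactant at its lowest located minimum, by 4.0 kcal/mol. Likewise, going from B3LYP-D3(BJ)/def2-SVP to ωB97X-D/6-311+G(d,p)//B3LYP-D3(BJ)/def2-SVP, in electronic energy in the gas phase, raises the barrier, counted from the reactant at its lowest located minimum, by 5.0 kcal/mol. The medium comes at the end: going from the gas phase to a conductor-like polarizable continuum model of acetonitrile at B3LYP-D3(BJ)/def2-SVP, in electronic energy, lowers the barrier, counted from the reactant at its lowest located minimum, by 2.1 kcal/mol, and going from the gas phase to the SMD (solvation model based on density) continuum model of acetonitrile at B3LYP-D3(BJ)/def2-SVP, in electronic energy, lowers the barrier, counted from the reactant at its lowest located minimum, by 1.5 kcal/mol. For toluene, going from the gas phase to a conductor-like polarizable continuum model of toluene at B3LYP-D3(BJ)/def2-SVP, in electronic energy, lowers the barrier, counted from the reactant at its lowest located minimum, by 1.1 kcal/mol, and going from the gas phase to the SMD (solvation model based on density) continuum model of toluene at B3LYP-D3(BJ)/def2-SVP, in electronic energy, moves the barrier, counted from the reactant at its lowest located minimum, by 0.8 kcal/mol, which counts as about the same.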